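`C[N:4]=[N+:5]=[N-:3].C1COC([C:8]#[N:7])O1`

The ring in which the bonds change holds five atoms: N4, N5 and N3 of the azide, with C8 and N7 of the cyano group. The reaction as drawn is `C[N:4]=[N+:5]=[N-:3].C1COC([C:8]#[N:7])O1>>C[n:4]1[n:5][n:3][n:7][c:8]1C1OCCO1`. The step drawn here, read from left to right, is a 1,3-dipolar cycloaddition of an organic azide to a cyano group.

The azide chain runs from N4, which carries the methyl group, through the central N5, with its formal positive charge, to the terminal N3, with its formal negative charge. In the partner, C8 is the carbon of the cyano group and stands on the ring carbon between the two oxygen atoms, while N7 is the terminal nitrogen. The ring with the two oxygen atoms carries no labels, and no bond in it changes as drawn. Reading the two sides of the arrow, two bonds form: N4-C8 joins the methyl-bearing end of the azide to the cyano carbon, and N3-N7 joins the terminal nitrogen of the azide to the cyano nitrogen. N4-N5 and N5-N3 are drawn double in the azide, and C8-N7 is drawn triple. The product carries a new ring of four nitrogen atoms and one carbon atom.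

What follows is electronic energy at B3LYP-D3(BJ)/def2-SVP in the gas phase, with each barrier counted from the complex of the two partners, wherever nothing else is named. Bond orders are Wiberg bond orders in the IAO basis and charges are IAO charges.

The pairs of atoms to watch along the path are N4 with C8 and N3 with N7. Once 24% of the stretch of the path in which the bonds change lies behind, the electronic energy at B3LYP-D3(BJ)/def2-SVP in the gas phase has come to 19.0 kcal/mol above the complex of the two partners; N4-C8 measures 2.11 Å (bond order 0.21), N3-N7 measures 2.34 Å (0.14).

Where does the transition state lie? The transition state lies at 42% of the stretch of the path in which the bonds change. How high does the energy stand there? The climb comes out as a barrier of 22.6 kcal/mol in electronic energy above the complex of the two partners at B3LYP-D3(BJ)/def2-SVP in the gas phase. Beside it stands a barrier of 26.6 kcal/mol in electronic energy above the complex of the two partners at ωB97M-V/def2-TZVP//B3LYP-D3(BJ)/def2-SVP in the gas phase.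

How far have the two forming bonds changed at the transition state? The two forming bonds have made 29% of their change in bond order at the transition state, on average: by that measure (under 40% early, over 60% late) it is early; where it lies on the way, in per cent of the stretch, is another measure. The path runs in one stage.

Beyond the transition state, N4-C8 and N3-N7 are again the bonds to read. Once 98% of the stretch of the path in which the bonds change lies behind, the electronic energy at B3LYP-D3(BJ)/def2-SVP in the gas phase has come to 21.2 kcal/mol below the complex of the two partners; N4-C8 measures 1.39 Å (bond order 1.20), N3-N7 measures 1.45 Å (1.19).

At 98% of that stretch the path is not yet at its end: the energy there lies 8.1 kcal/mol above the minimum at the product end of the path. For the whole step the calculation gives a reaction energy that comes to -29.3 kcal/mol in electronic energy between the minima at the two ends of the path at B3LYP-D3(BJ)/def2-SVP in the gas phase.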